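`FC(F)[C:1]#[CH:4].C[B:6](Cl)[Cl:7]`

Student: What happens, bond by bond, when this alkyne meets this boron compound?

Tutor: Two bonds have to be made, C4-B6 and C1-Cl7, and one has to be broken, B6-Cl7, in the reaction `FC(F)[C:1]#[CH:4].C[B:6](Cl)[Cl:7]>>C[B:6](Cl)/[CH:4]=[C:1](/C(F)F)[Cl:7]`. Start with the left side. C1 and C4 are the two carbons of the triple bond. C4 carries the terminal hydrogen, and C1 carries the difluoromethyl group. B6 carries a methyl group and two chlorine atoms, and Cl7 is one of those two. Now the right side. C4 holds B6 and keeps its hydrogen, while C1 holds Cl7 and keeps its difluoromethyl group. The methyl group and the second chlorine stay on B6. C4-C1 is drawn triple on the left and double on the right. Each carbon of that link takes one new partner, and Cl7 moves from boron to carbon.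

The step drawn here, read from left to right, is a haloboration of an alkyne, boron and the halogen adding to one side over four centres.

The drawing tells us which atoms change partners, and it stops there. Still open are the height of the climb, the place of the transition state on the path, and the way the three bonds share the work. Two conventions come first. Here the level is B3LYP-D3(BJ)/def2-SVP in the gas phase, energies are told in electronic energy and a barrier is measured from the complex of the two partners, save where something else is named. The bond orders are of Wiberg's kind, in the IAO basis.

Where on the path does the transition state lie? The transition state comes at 30% of the stretch of the path in which the bonds change. How high does the path climb to it? The climb comes out as a 23.4 kcal/mol barrier in electronic energy above the complex of the two partners at B3LYP-D3(BJ)/def2-SVP in the gas phase. Alongside it stands a 24.5 kcal/mol barrier in electronic energy above the complex of the two partners at ωB97M-V/def2-TZVP//B3LYP-D3(BJ)/def2-SVP in the gas phase.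

How far have the three bonds come at the transition state? Early or late is judged here by the bond orders: on average the three forming and breaking bonds have come 38% of their way at the transition state (early under 40%, late over 60%), which makes it early; the place on the way, in per cent of the stretch, is a second measure. And where does C4-B6 stand there against C1-Cl7 and B6-Cl7? C4-B6 is further along than C1-Cl7 at the transition state, and C4-B6 is further along than B6-Cl7 at the transition state.

Next, read the lengths of C4-B6, C1-Cl7 and B6-Cl7 in the calculation. 51% into the stretch of the path in which the bonds change, the electronic energy at B3LYP-D3(BJ)/def2-SVP in the gas phase stands at 11.0 kcal/mol above the complex of the two partners; C4-B6 is 1.60 Å long (bond order 0.87), C1-Cl7 is 2.05 Å long (0.74), B6-Cl7 is 2.18 Å long (0.46).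

Do C1-Cl7 and B6-Cl7 change together, or does one run ahead of the other? Along the path C1-Cl7 and B6-Cl7 change together. Along the path the bonds change in one stage.

Then Cl7 is the atom to look at once more, with its two bonds C1-Cl7 and B6-Cl7. 99% into the stretch of the path in which the bonds change, the electronic energy at B3LYP-D3(BJ)/def2-SVP in the gas phase stands at 12.4 kcal/mol below the complex of the two partners; C4-B6 is 1.57 Å long (bond order 0.96), C1-Cl7 is 1.76 Å long (0.99), B6-Cl7 is 2.86 Å long (0.06). In the calculation, the path goes on beyond the point at 99% of that stretch: the energy there is still 4.2 kcal/mol above the minimum at the product end of the path. The computed step has a -16.6 kcal/mol reaction energy in electronic energy between the minima at the two ends of the path at B3LYP-D3(BJ)/def2-SVP in the gas phase.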